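I start with what the drawings give me. One partner is `C=C/C=C/[c:5]1[cH:3][cH:6][cH:9]o1`, a furan with a dienyl chain on C5. C5 and C9 are the two ring carbons bonded to the ring oxygen. C9 carries only hydrogen. The other partner is an aldehyde. In the fluoro member it is `[O:1]=[CH:4]CF`, and in the difluoromethyl member it is `[O:1]=[CH:4]CC(F)F`. Its carbonyl carbon is C4 and its carbonyl oxygen is O1. Now the fluoro reaction as drawn: `C=C/C=C/[c:5]1o[cH:9][cH:6][cH:3]1.FC[CH:4]=[O:1]>>C=C/C=C/[C@@:5]12O[C@@H:9]([CH:6]=[CH:3]1)[C@@H:4](CF)[O:1]2`. C9-C4 forms. C5-O1 forms. C4-O1 drops to a single bond. C6-C3 rises to a double bond. So C4 and O1 both gain a new partner on the furan.

Where is the change? No fluorine sits on an atom that gains a bond. In the fluoro member, the carbon bearing fluorine is bonded directly to C4. In the difluoromethyl member, one methylene carbon stands between C4 and the carbon bearing two fluorines.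

The forecaster expected the aldehyde to act as the electrophile. The forecaster reasoned that inductive pull should fade with each intervening bond. It expected one fluorine beside the carbonyl to activate it at least as strongly as two fluorines one carbon farther out. It also expected the smaller group to favour the fluoro member. The forecaster concluded that the fluoro member would have the lower barrier. The forecaster judged the size of the gap on the thought that both groups would withdraw moderately and neither would conjugate with the carbonyl.

Now the energies: the level is ωB97M-V/def2-TZVP//B3LYP-D3(BJ)/def2-SVP in the gas phase, the energies are given in electronic energy and a barrier is counted from the separated molecules, unless something else is named. The blind forecast that the fluoro member would have the lower barrier holds: the barrier in electronic energy above the separated molecules at ωB97M-V/def2-TZVP//B3LYP-D3(BJ)/def2-SVP in the gas phase for the fluoro member, 20.5 kcal/mol, is lower than that for the difluoromethyl member, 22.4 kcal/mol. Across the pair, the barrier in electronic energy above the separated molecules at ωB97M-V/def2-TZVP//B3LYP-D3(BJ)/def2-SVP in the gas phase of the fluoro member lies 1.9 kcal/mol below that of the difluoromethyl member. On the size of that gap, the blind forecast of 1.5 kcal/mol for the gap by which the fluoro member would lie below the other, both barriers taken in electronic energy above the separated molecules at ωB97M-V/def2-TZVP//B3LYP-D3(BJ)/def2-SVP in the gas phase, came out 0.4 kcal/mol too small, which counts as a hit.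

Now I look inside the two transition states. The bond orders are of Wiberg's kind, in the IAO basis and the charges are IAO charges, at B3LYP-D3(BJ)/def2-SVP. The fluorine-bearing group stands nearest to C4 in the fluoro member. The bond to ask about next is C9-C4. The fluoro member has lengths of 1.74 Å for C9-C4 and 2.04 Å for C5-O1 at the transition state of the fluoro member. The difluoromethyl member has lengths of 1.75 Å for C9-C4 and 2.08 Å for C5-O1 at the transition state of the difluoromethyl member. Then I take the other new bond by itself. C5-O1 at the transition state of the fluoro member, 2.04 Å, is shorter than that bond at the transition state of the difluoromethyl member, 2.08 Å.

Which bond has travelled further in each member? At the transition state of the fluoro member, C5-O1 is less advanced than C9-C4. At the transition state of the difluoromethyl member, C5-O1 is less advanced than C9-C4.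

What about the remaining distance and the charges on the reacting atoms? The two members are about the same in the C9-C4 distance, the charge on C9, the charge on C5, the charge on C4 and the charge on O1, all at the transition state. As for the place on the path, the transition state is central in both members.

Where does the step end? The reaction energy in electronic energy between the separate, relaxed molecules of the two sides at ωB97M-V/def2-TZVP//B3LYP-D3(BJ)/def2-SVP in the gas phase for the difluoromethyl member, 2.9 kcal/mol, and that for the fluoro member, 2.6 kcal/mol, are about the same.

One check remains, with the barriers taken from the geometry calculations themselves. The barrier in electronic energy above the separated molecules at B3LYP-D3(BJ)/def2-SVP in the gas phase for the fluoro member, 20.1 kcal/mol, is lower than that for the difluoromethyl member, 22.4 kcal/mol.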